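How high is the barrier when this ring system loses its nitrogen, and what does that one number stand for?

Start with the drawing: `CCC[C@@H]1C[C@H:8]2[CH:4]=[N:6][C@@H:2]1[N:3]=[N:9]2>>CCC[C@@H]1C[CH:8]=[CH:4][N:6]=[CH:2]1.[N:9]#[N:3]`. C8 and C2 are the two bridgeheads. C8 is joined to the azo nitrogen N9, the imine carbon C4 and a methylene group. C2 is joined to the azo nitrogen N3, the imine nitrogen N6 and the ring carbon that bears the propyl group.

As drawn, from left to right, this step is a retro-Diels-Alder loss of dinitrogen from the bicyclic adduct of an azine and an alkene.

C8-N9 and N3-C2 break, and N9-N3 ends as the triple bond of the departing molecule. C8-C4 rises to a double bond, C2-N6 rises to a double bond, and N6-C4 drops to a single bond.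

The forecaster reasoned that the imine bridge would supply the pi system that a diene develops. It reasoned that the remaining cost would be the partial breaking of two carbon-nitrogen sigma bonds before the new pi bonds were formed. The azo group was expected to be a poor double bond beside the triple bond it would become. Dinitrogen should be an exceptionally stable fragment, and the product should gain a conjugated pair of double bonds. The forecaster concluded that the step would run strongly downhill.

Now to the height itself. Barriers are counted from the reactant at its lowest located minimum; unless something else is named they are given in electronic energy, in the gas phase, at ωB97M-V/def2-TZVP//B3LYP-D3(BJ)/def2-SVP. The saddle point of this step stands at an 11.2 kcal/mol barrier in electronic energy above the reactant at its lowest located minimum at ωB97M-V/def2-TZVP//B3LYP-D3(BJ)/def2-SVP in the gas phase. Concerning that height, the blind forecast of 25.0 kcal/mol for the barrier in electronic energy above the reactant at its lowest located minimum at ωB97M-V/def2-TZVP//B3LYP-D3(BJ)/def2-SVP in the gas phase lies 13.8 kcal/mol over the calculated value.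

This step has one reactant, so there are no two partners to keep apart. The reactant end of the path is a starting point of its own. From there the calculation has an 11.2 kcal/mol barrier in electronic energy above the minimum at the reactant end of the path at ωB97M-V/def2-TZVP//B3LYP-D3(BJ)/def2-SVP in the gas phase.

Next, keep the geometries and change the method. The barrier in electronic energy above the reactant at its lowest located minimum in the gas phase, always with the saddle point and the minima on both sides as optimised at B3LYP-D3(BJ)/def2-SVP, comes to 7.7 kcal/mol at B3LYP-D3(BJ)/def2-SVP, 10.1 kcal/mol at M06-2X/6-311+G(d,p), 10.7 kcal/mol at M06-2X/6-31G(d), 9.9 kcal/mol at M06-2X/def2-TZVP and 11.2 kcal/mol at ωB97M-V/def2-TZVP. Each method can also be set against the geometry's own one. For the first comparison, going from B3LYP-D3(BJ)/def2-SVP to M06-2X/6-311+G(d,p)//B3LYP-D3(BJ)/def2-SVP, in electronic energy in the gas phase, raises the barrier, counted from the reactant at its lowest located minimum, by 2.4 kcal/mol. The second runs the same way: going from B3LYP-D3(BJ)/def2-SVP to M06-2X/6-31G(d)//B3LYP-D3(BJ)/def2-SVP, in electronic energy in the gas phase, raises the barrier, counted from the reactant at its lowest located minimum, by 2.9 kcal/mol. The third completes the set: going from B3LYP-D3(BJ)/def2-SVP to M06-2X/def2-TZVP//B3LYP-D3(BJ)/def2-SVP, in electronic energy in the gas phase, raises the barrier, counted from the reactant at its lowest located minimum, by 2.1 kcal/mol.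

The surroundings come last among the variations. Going from the gas phase to a conductor-like polarizable continuum model of acetonitrile at B3LYP-D3(BJ)/def2-SVP, in electronic energy, raises the barrier, counted from the reactant at its lowest located minimum, by 1.9 kcal/mol, and going from the gas phase to the SMD (solvation model based on density) continuum model of acetonitrile at B3LYP-D3(BJ)/def2-SVP, in electronic energy, raises the barrier, counted from the reactant at its lowest located minimum, by 2.4 kcal/mol. Then comes the second solvent: going from the gas phase to a conductor-like polarizable continuum model of toluene at B3LYP-D3(BJ)/def2-SVP, in electronic energy, raises the barrier, counted from the reactant at its lowest located minimum, by 1.1 kcal/mol, and going from the gas phase to the SMD (solvation model based on density) continuum model of toluene at B3LYP-D3(BJ)/def2-SVP, in electronic energy, raises the barrier, counted from the reactant at its lowest located minimum, by 1.2 kcal/mol.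

That leaves the place where the step leads. The path ends with a reaction energy in electronic energy between the minima at the two ends of the path at ωB97M-V/def2-TZVP//B3LYP-D3(BJ)/def2-SVP in the gas phase that comes to -34.6 kcal/mol. Beside it stands a reaction energy in electronic energy between the minima at the two ends of the path at B3LYP-D3(BJ)/def2-SVP in the gas phase that comes to -32.3 kcal/mol. The remaining count is a reaction energy in electronic energy between the separate, relaxed molecules of the two sides at ωB97M-V/def2-TZVP//B3LYP-D3(BJ)/def2-SVP in the gas phase that comes to -32.9 kcal/mol. On where the step ends, the blind forecast of -50.0 kcal/mol for the reaction energy in electronic energy between the separate, relaxed molecules of the two sides at ωB97M-V/def2-TZVP//B3LYP-D3(BJ)/def2-SVP in the gas phase lies 17.1 kcal/mol under the calculated value.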